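Look at the two reactants as drawn, `[OH:9][CH3:8]` and `CC(N)[C:4](N)=[O:3]`. In the small one, C8 carries H8 and two further hydrogens and is singly bonded to O9, which carries H9. In the other, C4 is doubly bonded to O3, bears an amino group, and sits next to a carbon that holds a methyl group and a second amino group. What has to change? C8-H8 breaks and C4-H8 forms; O9-H9 breaks and O3-H9 forms. In the products `[CH2:8]=[O:9]` and `CC(N)[CH:4](N)[OH:3]`, C8-O9 rises to a double bond and C4-O3 drops to a single bond. The reacting atoms close a ring of six atoms at the transition state.

What would you expect from the structures alone? A forecaster reasoned that the nitrogen lone pair next to C4 makes this carbon a reluctant taker of H8. It thought that C8 has no substituent to support positive character growing there. The forecaster concluded that both points should push the barrier of such an uncatalysed ring transfer upward. For the geometry, it reasoned that C8-H8 would have to stretch a good deal, since the acceptor carbon is weak. The forecaster pictured H9 as needing only a small shift between the two oxygens, because O3 should become basic only as H8 arrives. The forecaster judged that C8-H8 would be the further advanced of the two breaking bonds.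

The saddle point and the energies are the RGD1 data set's: electronic energies at B3LYP-D3/TZVP in the gas phase, each side as the set optimised it, each molecule on its own. The set assigned the saddle point to this reaction with a trained classifier and reports no path followed from it at a DFT level. Bond orders (Wiberg, IAO basis) and IAO charges are ours, at B3LYP-D3(BJ)/def2-SVP on the set's geometries.

How long are the four bonds? The optimised saddle point has C4-H8 at 1.35 Å and O3-H9 at 1.06 Å and C8-H8 at 1.36 Å and O9-H9 at 1.40 Å at the transition state. For the carbon-hydrogen bond that breaks, the forecast of 1.38 Å for C8-H8 came out 0.02 Å too long, which counts as a hit. On the oxygen side, the forecast of 1.18 Å for O9-H9 came out 0.22 Å too short. How far has each bond come? On the transfer of H8: C8-H8 has made 52% of its change in bond order, and C4-H8 has made 50% of its change in bond order. For H9 the shares are these: O9-H9 has made 70% of its change in bond order, and O3-H9 has made 70% of its change in bond order. Setting the two breaking bonds side by side: the blind forecast that C8-H8 would be further along than O9-H9 at the transition state does not hold: at the transition state, O9-H9 is further along than C8-H8. Which side does the saddle point look like? By these shares, this is a late transition state.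

Now, how high is the climb? The calculation finds a 38.6 kcal/mol barrier above the separate reactants. The blind forecast of 40.0 kcal/mol for the barrier came out 1.4 kcal/mol too high, which counts as a hit. Comparing the two sides, you get a 24.5 kcal/mol reaction energy. For the way back there is a reverse barrier above the separate products that comes to 14.0 kcal/mol.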